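`Br[C:5]#[N+:2][O-:7].CC(=O)/[CH:4]=[CH:1]/C(C)C>>CC(=O)[C@H:4]1[O:7][N:2]=[C:5](Br)[C@@H:1]1C(C)C`

`Br[C:5]#[N+:2][O-:7].CC(=O)/[CH:4]=[CH:1]/C(F)(F)F>>CC(=O)[C@@H:4]1[O:7][N:2]=[C:5](Br)[C@H:1]1C(F)(F)F`

Each of the two reactions drawn here, read from left to right, is a 1,3-dipolar cycloaddition of a nitrile oxide to an alkene.

One change separates the two drawings: the group on C1 is isopropyl in the isopropyl member and trifluoromethyl in the trifluoromethyl member. Every other atom is the same in both. One partner in each reaction is bromonitrile oxide: bromine on C5, C5 triple-bonded to N2, and N2 bonded to O7. N2 carries the formal plus charge and O7 the formal minus. The other partner is an enone, with an acetyl group on C4, a C1-C4 double bond drawn trans, and the varied group on C1.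

The bond changes are identical in the two members. C5-C1 forms and O7-C4 forms. C1-C4 drops to a single bond, and C5-N2 drops to a double bond. No bond breaks outright. The varied group sits directly on C1, one end of the new C5-C1 bond.

Each product is an isoxazoline, a five-membered ring running O7, N2, C5, C1, C4 and back to O7. The ring's double bond lies between N2 and C5, and the formal charges are gone. Bromine stays on C5, the acetyl group on C4, and the varied group on C1. C1 and C4 are both stereocentres in the product.

Each structure is the one optimised at B3LYP-D3(BJ)/def2-SVP, whatever the level of its energy; a gap is called only where it is larger than 1.0 kcal/mol; every barrier below is an electronic energy in the gas phase; both members' barriers are counted from the separated molecules.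

At M06-2X/def2-TZVP, the isopropyl member has a barrier of 10.4 kcal/mol and the trifluoromethyl member one of 9.3 kcal/mol; the gap is 1.1 kcal/mol, and the lower barrier is the trifluoromethyl member's.

At ωB97M-V/def2-TZVP the calculation gives 7.3 kcal/mol for the isopropyl member and 6.2 kcal/mol for the trifluoromethyl member; the trifluoromethyl member's is the lower by 1.1 kcal/mol.

Between M06-2X/def2-TZVP and ωB97M-V/def2-TZVP the two barriers move by -3.1 kcal/mol (the isopropyl member) and -3.1 kcal/mol (the trifluoromethyl member): taken as the trifluoromethyl member's barrier less the isopropyl member's, the gap is -1.1 kcal/mol before the change and after, the same to the tenth.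

Taking the counted pairs of the class together, 865 pairs of 961 reactions, a single barrier moves by a median of 3.1 kcal/mol, the gap of a pair by a median of 0.2 kcal/mol, signs left aside; eight of ten gaps stay within 0.6 kcal/mol; counted over the 479 pairs whose gap is called at M06-2X/def2-TZVP: the same order at ωB97M-V/def2-TZVP in 462, the other order in none, too close to call in 17; this pair is among those counted.

Turning to a further pair of the class, the gap at M06-2X/def2-TZVP carries over to ωB97M-V/def2-TZVP as it is, within 0.6 kcal/mol in eight cases of ten; against a gap's 0.2 kcal/mol, a barrier's own median move is 3.1 kcal/mol: twice as much or more; none of these numbers says how accurate either level is.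

For this pair the gap's move is 0.0 kcal/mol: within the 0.6 kcal/mol that covers eight cases of ten; and the order stands: the lower barrier is the trifluoromethyl member's at M06-2X/def2-TZVP and at ωB97M-V/def2-TZVP.

How often such an estimate holds was counted on some computed cases of the class; for further cases it may hold less often.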